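In `C/[N+:8]([O-:5])=[CH:9]/C1CC1` a methyl group is bonded to N8, which also bears O5, and a cyclopropyl group is bonded to C9. In `C/[CH:3]=[CH:6]/CC#N` the double bond C3-C6 carries a methyl group on C3 and a cyanomethyl group on C6, with the cyano group one methylene away from C6. The step as drawn is `C/[N+:8]([O-:5])=[CH:9]/C1CC1.C/[CH:3]=[CH:6]/CC#N>>C[N:8]1[O:5][C@@H:6](CC#N)[C@H:3](C)[C@H:9]1C1CC1`. As drawn, from left to right, this step is a 1,3-dipolar cycloaddition of a nitrone to an alkene. Two bonds form, C9-C3 and O5-C6. C9-N8 drops to a single bond, and C3-C6 drops to a single bond. The product `C[C@H]1[C@H](CC#N)ON(C)[C@@H]1C1CC1` holds a five-membered ring.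

From the structures one would expect both partners to be only modestly activated. The forecaster reasoned that an internal alkene would need a moderately higher barrier than a terminal one. It also reasoned that two pi bonds would give way to two sigma bonds. The whole step should therefore be clearly exothermic. Loss of nitrone conjugation should be small, and compression among the ring's substituents should trim the gain slightly.

One saddle point can carry several barrier values, each correct for its own kind of energy. For what follows, unless something else is named, an energy here is an electronic energy at ωB97M-V/def2-TZVP on geometries from B3LYP-D3(BJ)/def2-SVP in the gas phase and a barrier is counted from the separated molecules. The calculation finds a 13.4 kcal/mol barrier at ωB97M-V/def2-TZVP//B3LYP-D3(BJ)/def2-SVP in the gas phase, in electronic energy, above the separated molecules. The blind forecast of 16.5 kcal/mol for the barrier in electronic energy above the separated molecules at ωB97M-V/def2-TZVP//B3LYP-D3(BJ)/def2-SVP in the gas phase lies 3.1 kcal/mol over the calculated value. Zero-point energy brings a 15.0 kcal/mol barrier at ωB97M-V/def2-TZVP//B3LYP-D3(BJ)/def2-SVP in the gas phase, in electronic energy with zero-point energy, above the separated molecules. Enthalpy then offers a 14.2 kcal/mol barrier at ωB97M-V/def2-TZVP//B3LYP-D3(BJ)/def2-SVP in the gas phase, in enthalpy, above the separated molecules. The harmonic treatment of free energy gives a 29.2 kcal/mol barrier at ωB97M-V/def2-TZVP//B3LYP-D3(BJ)/def2-SVP in the gas phase, in free energy (harmonic, 1 atm), above the separated molecules. Treating the low modes separately leads to a 29.4 kcal/mol barrier at ωB97M-V/def2-TZVP//B3LYP-D3(BJ)/def2-SVP in the gas phase, in free energy (low modes after Grimme, 1 atm), above the separated molecules.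

A standard state names the reference amount at which a free energy is quoted: for dissolved molecules that is a fixed molar concentration, for a gas a fixed pressure. On the molar scale, the harmonic treatment gives a 27.3 kcal/mol barrier at ωB97M-V/def2-TZVP//B3LYP-D3(BJ)/def2-SVP in the gas phase, in free energy (harmonic, 1 M), above the separated molecules. The low-mode treatment on that scale gives a 27.5 kcal/mol barrier at ωB97M-V/def2-TZVP//B3LYP-D3(BJ)/def2-SVP in the gas phase, in free energy (low modes after Grimme, 1 M), above the separated molecules.

The path ends with a -23.3 kcal/mol reaction energy at ωB97M-V/def2-TZVP//B3LYP-D3(BJ)/def2-SVP in the gas phase, in electronic energy, between the minima at the two ends of the path. The geometry method gives a -16.6 kcal/mol reaction energy at B3LYP-D3(BJ)/def2-SVP in the gas phase, in electronic energy, between the minima at the two ends of the path. The separated molecules show a -34.7 kcal/mol reaction energy at ωB97M-V/def2-TZVP//B3LYP-D3(BJ)/def2-SVP in the gas phase, in electronic energy, between the separate, relaxed molecules of the two sides. The blind forecast of -25.0 kcal/mol for the reaction energy in electronic energy between the separate, relaxed molecules of the two sides at ωB97M-V/def2-TZVP//B3LYP-D3(BJ)/def2-SVP in the gas phase lies 9.7 kcal/mol over the calculated value.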